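Reacting atoms and what sits on them, straight off the drawing `C1COC(/[CH:2]=[CH:5]/[CH:9]=[CH:7]/COC[CH:3]=[CH2:1])O1>>C1COC([C@@H:2]2[CH2:1][C@@H:3]3COC[C@@H:7]3[CH:9]=[CH:5]2)O1`: C2 bears one hydrogen and the acetal carbon of a dioxolane ring, the ring carbon bonded to both ring oxygens. C5 and C9, next along the chain, bear one hydrogen each and nothing else. C7 bears one hydrogen and a methylene group, and that methylene opens the tether: methylene, ether oxygen, methylene, ending on C3. C3 bears one hydrogen besides the tether, and C1 is a terminal methylene with two hydrogens. Both ring oxygens are attached to the carbon next to C2. The ether oxygen is attached to the carbon next to C7 and to the carbon next to C3.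

The step drawn here, read from left to right, is an intramolecular Diels-Alder reaction.

The reactant is one molecule holding both reacting units: the diene C2, C5, C9, C7, drawn with both double bonds trans, and the vinyl group C3, C1, joined by a tether of three atoms. The diene ends are C2 and C7.

Two bonds form, C7-C3 and C2-C1, and each joins a diene end to a vinyl carbon. No bond breaks. C3-C1 drops to a single bond. C5-C2 drops to a single bond, C7-C9 drops to a single bond, and C9-C5 rises to a double bond.

The product keeps the dioxolane ring on C2 and holds two new rings. C2, C1, C3, C7, C9 and C5 make a six-membered carbocycle, with its one double bond between C9 and C5. C3, C7, the two tether methylenes and the ether oxygen make a five-membered ring, and that ring shares the bond between C3 and C7 with the carbocycle. C1 is now a ring methylene between C2 and C3. C2, C3 and C7 are the three stereocentres as drawn, each with one hydrogen.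

Counted from the minimum at the reactant end of the path, the energies are electronic, at B3LYP-D3(BJ)/def2-SVP in the gas phase; how far a bond has come is measured by the share made of its change in Wiberg bond order from end to end of the path. 15.7 kcal/mol up to the saddle point, -41.4 kcal/mol from end to end of the path. The saddle point has C7-C3 at 2.29 Å (bond order 0.31) and C2-C1 at 2.22 Å (bond order 0.37). 34%: so far, on the mean, the two forming bonds have come at the saddle point; over 166 steps of the class, computed alike, the median is 35%, and the middle eight tenths run from 33% to 38%: this step lies at the lower edge of that span, within a point of its end. Of these steps the half with a reaction energy of -36.3 kcal/mol or under has its saddle points at a median of 34%, the other half at 37%: in this class the bonds have come less far at the saddle points of the more downhill steps; this step is of the more downhill half. Three classes, computed alike and ordered by their median reaction energies, each with that median and, behind it, the median of how far the bonds have come at its saddle points: this step's own class, 166 steps: -36.3 kcal/mol, 35%; 342 steps of the kind a [2+2] cycloaddition of a ketene with a carbonyl compound to a beta-lactone: -30.7 kcal/mol, 34%; 58 steps of the kind a 1,5-electrocyclisation of a vinyldiazo compound to a 3H-pyrazole: -2.4 kcal/mol, 41%. A next step of this step's class has 3 points to allow for around the class's median: eight of ten or more of its steps keep within that; less far the more downhill that next step is. At the more reliable ωB97M-V/def2-TZVP the median reaction energy for the 1,5-electrocyclisation of a vinyldiazo compound to a 3H-pyrazole would be about -9 kcal/mol in place of -2.4 kcal/mol.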